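`CCO[C@@H:3](C)[C:5](=O)[CH:7]=[N+:2]=[N-:9]>>CCO[C@@H:3](C)[CH:7]=[C:5]=O.[N:2]#[N:9]`

`C[C@@H:3](c1ncco1)[C:5](=O)[CH:7]=[N+:2]=[N-:9]>>C[C@@H:3](c1ncco1)[CH:7]=[C:5]=O.[N:2]#[N:9]`

One class holds both reactions shown: taken from left to right as drawn, either one is a Wolff rearrangement.

Single change between the two structures: the group on C3 is ethoxy in the ethoxy member and oxazol-2-yl in the oxazol-2-yl member. Left-hand side of each reaction: one molecule, a diazo ketone. C3 is bonded to the carbonyl carbon C5, C5 to C7, and C7 carries the diazo unit, N2 and N9. Right-hand side: two molecules, a ketene and dinitrogen.

Bond changes, the same for both members. The right-hand side has a C3-C7 bond that the left-hand side lacks. C3-C5 is gone, and C7-N2 is gone too. C5-C7 rises to a double bond, so C7, C5 and the oxygen on C5 make up the ketene unit. N2-N9 is drawn double on the left-hand side and triple on the right-hand side, where N2 and N9 stand as a molecule of their own. The formal charges on N2 and N9 are gone as well.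

Where the varied group sits: directly on C3, an atom whose bonds change, on both sides. C3 links it to C5 on the left-hand side and to C7 on the right-hand side. The ethoxy group is bonded to C3 through its oxygen. The oxazol-2-yl group is a five-membered ring holding one nitrogen and one oxygen. Its ring carbon between those two atoms is the one bonded to C3.

Either member's reaction energy is a difference between the separate, relaxed molecules of the two sides: right-hand side less left-hand side; neither the level nor the medium changes: each number is a reaction energy at B3LYP-D3(BJ)/def2-SVP in the gas phase; two reaction energies within 1.0 kcal/mol of each other are too close to call; otherwise the more negative one is named as the lower; structures are not part of the comparison: reactants and products are those of B3LYP-D3(BJ)/def2-SVP, and so are the harmonic frequencies; in the free energies the temperature is 298.15 K and each molecule is an ideal gas at 1 atm; both reactions split one molecule into two; the entropy gained with the new free motion enters only the free energy, with a minus sign.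

For the reaction energy in electronic energy the calculation returns -21.8 kcal/mol for the ethoxy member and -19.7 kcal/mol for the oxazol-2-yl member: a difference of 2.1 kcal/mol, and the ethoxy member lies lower.

In free energy the ethoxy member shows a reaction energy of -34.8 kcal/mol, the oxazol-2-yl member one of -32.7 kcal/mol: a difference of 2.1 kcal/mol, and the ethoxy member lies lower.

The oxazol-2-yl member's reaction energy less the ethoxy member's equals the energy of an exchange on paper, in which the oxazol-2-yl member's reaction runs forwards and the ethoxy member's backwards.

The step from electronic energy to free energy changes the reaction energy of the ethoxy member by -13.0 kcal/mol and that of the oxazol-2-yl member by -13.0 kcal/mol: the difference stays at +2.1 kcal/mol, the same to the tenth.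

Within the class (135 counted pairs from 108 reactions), a reaction energy shifts by 12.5 kcal/mol in the median, a difference by 0.4 kcal/mol (sizes only); eight in ten differences change by 0.7 kcal/mol at most; a lower member is named in electronic energy in 63 pairs; in free energy that member stays lower in 48, gives way in none, and the call is too close in 15; this pair was itself counted.

In the case of one more pair from this class, the difference in electronic energy is kept as the estimate in free energy, with 0.7 kcal/mol either way covering eight cases out of ten; of the 63 ranked pairs the ranking survives in 48; for a single reaction energy the median shift is 12.5 kcal/mol, two times the difference's 0.4 kcal/mol or more; whether the harmonic treatment is right in itself, these counts do not say.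

In this pair the difference is the same to the tenth at both settings, within the rule's 0.7 kcal/mol; the ethoxy member stays the lower member, in electronic energy and in free energy.

How often such an estimate holds was counted on some computed cases of the class; for further cases it may hold less often.

B3LYP-D3(BJ)/def2-SVP puts the electronic reaction energies too high: on the same geometries ωB97M-V/def2-TZVP gives -33.6 kcal/mol for the ethoxy member and -31.9 kcal/mol for the oxazol-2-yl member.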